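Here is the molecule: `[CH2:5]1[N:6]([C:1](=[O:4])[NH:7][c:2]2ncc(s2)Cl)[CH2:3]C1N(c1ccc(C)c(Cl)c1)C` Start at the benzene ring that carries a methyl group and a chlorine. Its amine nitrogen bears a methyl group of its own and joins the azetidine ring at the carbon across from N6. The ring methylenes C3 and C5 sit on either side of N6, and N6 is bonded to the carbonyl carbon C1. That carbon holds O4 and continues through N7 to C2 of the chlorothiazole. The moving part is the bond C1-N6. The step is a turn about the bond from carbon to nitrogen in a urea. The drawing makes C3 and C5 equivalent: the two ends differ only in how the rest is folded. The neural network potential OrbMol v2 provided structures and energies.

Working from the drawing alone, the forecaster reasoned that N6 donated its lone pair into the carbonyl, and that this gave C1-N6 its partial double-bond character. Since C3 and C5 were nearly equivalent, the forecaster took the two ends to be almost equal in energy and pictured a nearly symmetric half-turn through one perpendicular saddle point. A carbonyl shared between both nitrogens seemed to make the turn easier than in a simple amide, yet N7 was judged to be giving much of its lone pair to the electron-poor chlorothiazole, which left the carbonyl demanding more from N6. The azetidine ring was thought to work the other way, its strain favouring a somewhat pyramidal N6 and weakening the donation a little. Its pinned-back methylenes also seemed to offer little crowding for a twist to relieve. At the transition state the forecaster saw N6 turning strongly pyramidal, N7 donating more to the carbonyl, and C1-N7 shortening as C1-N6 stretched. The forecaster settled on a moderate barrier.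

Values are gas-phase electronic energy, counted from the starting minimum. Going over the top, the rotation meets a 7.6 kcal/mol barrier. The barrier rests on a single starting conformer. End minus start comes to 0.1 kcal/mol, and the two count as level. The side of O4 is held by C3 at the start and by C5 at the end. Just one of the two ways over the top was computed.

Picture the azetidine ring swinging past the carbonyl, with O4 as the fixed reference. The torsion O4-C1-N6-C3 reads 50° at the saddle, against about -20° at the start and about 150° at the end. The torsion O4-C1-N6-C5 is about -150° at the start, -52° in the transition state and about 20° at the end. At the transition state C3 and C5 straddle the carbonyl plane and lean toward O4.

Now read the bond the whole motion turns on. C1-N6 passes from 1.36 Å at the start to 1.42 Å at the saddle and to 1.36 Å at the end. For the axis at the saddle point the forecast was 1.44 Å, 0.02 Å too long. The ring nitrogen comes next. At the saddle point the angle sum at N6 comes to about 320°; it is 346° at the start and 346° at the end. Two last readings leave the azetidine behind and look at the rest of the urea. At the start C1-O4 is 1.22 Å, at the transition state 1.21 Å, at the end 1.22 Å. At the saddle point the twist about C1-N7 (zero when flat) comes to about 0°; it is about 5° at the start and about 5° at the end.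

That leaves the forecast's figure for the whole turn. The guess for the barrier, 11.5 kcal/mol, turned out 3.9 kcal/mol too high. The potential imitates ωB97M-V in def2-TZVPD.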